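The bonds at stake are read from the labelled drawing `C[Si](C)(C)C/[CH:3]=[CH:4]\[CH2:2][O:5][C:8]#[N:1]>>C[Si](C)(C)C[C@H:3]([CH:4]=[CH2:2])[N:1]=[C:8]=[O:5]`: N1-C3 forms and O5-C2 breaks. The reactant is an allyl cyanate built on a three-carbon chain. Its C2 is a methylene carbon that bears O5, while C4 and C3 each carry one hydrogen and are joined by the double bond of the chain. O5 links this chain to C8, and C8 is triply bonded to N1, the two atoms making up the cyano group. On C3 sits a trimethylsilylmethyl group, a methylene carbon that carries silicon with its three methyl groups, and this group stands cis to C2 across the double bond. The atoms N1, C8, O5, C2, C4 and C3 make up the ring of six atoms at the transition state. Around this ring, C4-C3 drops to a single bond, C2-C4 rises to a double bond, C8-O5 rises to a double bond and N1-C8 drops to a double bond. The product is an isocyanate, with O5 now a terminal atom on C8. C3 is a stereocentre as drawn: it bears N1, one hydrogen, the trimethylsilylmethyl group and a vinyl group made up of C4 and C2.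

Of this reaction's class 47 reactions are computed by us and summarised on a card (the numbers of one class's reactions, counted together); each is, as drawn, a [3,3]-sigmatropic rearrangement of an allylic cyanate or thiocyanate to an isocyanate or isothiocyanate; they all start from an allyl cyanate. From member to member of the card the (Z) group on the end carbon of the allyl part of the cyanate changes; as drawn they differ in nothing else. A barrier counts from the minimum at the reactant end of the path; all energies are electronic, at ωB97M-V/def2-TZVP//B3LYP-D3(BJ)/def2-SVP in the gas phase. The barriers on the card centre on a median of 18.9 kcal/mol and, for eight of ten, stay between 13.8 kcal/mol and 21.0 kcal/mol. The card checks itself: one member is left out and estimated by the median of the rest, and so each in turn; the mean miss is 1.7 kcal/mol, and for 70% of the members the estimate comes within two kcal/mol. The estimate for this reaction is 19.0 kcal/mol: the median of the members beside it. Computed for this reaction itself, the barrier is 17.3 kcal/mol. The range of eight in ten of the card's barriers has this one inside it. The estimate missed by 1.7 kcal/mol, too high; that is about as large as the card's mean error of 1.7 kcal/mol. At the saddle point, eight of ten of the card's reactions show N1-C3 at 2.42 Å to 2.66 Å; estimate 2.52 Å, calculation 2.56 Å; eight of ten of the card's reactions show O5-C2 at 2.02 Å to 2.08 Å; estimate 2.04 Å, calculation 2.04 Å.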